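Student: How high is the barrier between the carbene carbon of the mesityltriazolylidene and the aldehyde carbon of the substrate?

Tutor: Let us take the drawing apart, and the height will come at the close. The reaction is `c1c(Nc2ccc(cc2)[CH:8]=[O:6])c(C)cc2c(c(C)sc12)C.c1c(C)c(c(cc1C)C)N1[C:7]N2CCCC2=N1.CO>>Cc1sc2cc(c(cc2c1C)C)Nc1ccc([C@H:8]([c:7]2n3CCCc3n[n+]2-c2c(cc(cc2C)C)C)[O-:6])cc1.CO`. The drawing shows an addition of an N-heterocyclic carbene to an aldehyde, with methanol beside the oxygen.

Now read the labels. In the mesityltriazolylidene, C7 is the carbene carbon: it has two ring nitrogens as neighbours and carries no hydrogen. One of those nitrogens bears the mesityl group. In the substrate, C8 is the aldehyde carbon, double-bonded to O6. C8 also carries one hydrogen and an aromatic ring, and that ring has an amine nitrogen at the position opposite C8. The methanol is drawn unchanged on both sides of the arrow.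

Compare the two sides. C8-C7 forms, and C8-O6 falls to a single bond. In the product, O6 carries a formal negative charge, and the nitrogen bearing the mesityl group carries a formal positive charge. C8 now has four different neighbours.

That leaves three questions. How long is the forming bond at the saddle point? How much double-bond character does the carbon-oxygen bond show there? And how much energy does the step cost?

The bond orders are Wiberg values, computed with GFN2-xTB. The transition state has C8-C7 of length 2.06 Å in the transition state, with C8-C7 with a bond order of 0.37. The carbon-oxygen bond appears as C8-O6 with a bond order of 1.55. For comparison, the product has a C8-C7 separation of 1.53 Å at the product end of the path.

Now for the energies. Both energies and geometries were computed with OrbMol v2, which is a neural network potential. The potential approximates ωB97M-V/def2-TZVPD. The electronic energies were corrected by a small network trained on related steps at the potential's target DFT level. One note on reading them: the zero is the path's first minimum, with gas-phase free energy (298 K, 1 atm, Grimme's treatment of low modes); in that minimum the molecules lie together as a single complex. The calculation gives this addition a barrier that comes to 7.7 kcal/mol. And where does the step end? It comes out with a reaction energy of -0.7 kcal/mol from the first minimum to the last, where the products stay together as one complex. The start is one located arrangement of the partners, in one conformer, which need not be the lowest. The drawing leaves out a hydrogen bond from a hydroxyl hydrogen of the methanol to O6, present at all three points. The correction enters the electronic energy only, and the thermal terms are the potential's own.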